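I start with the compound on the shelf, every bond in place: `CS[C:3](=[S:7])[O:8][CH2:1][CH2:2]OC(C)C`. Reading from the left, a methylthio group sits on C3, C3 carries a double bond to S7 and a single bond to O8, O8 is bonded to the methylene carbon C1, and C1 is joined to C2. C2 bears an isopropoxy group and, among its hydrogens, H2. The reaction as drawn is `CS[C:3](=[S:7])[O:8][CH2:1][CH2:2]OC(C)C>>CS[C:3]([SH:7])=[O:8].CC(C)O[CH:2]=[CH2:1]`. As drawn, from left to right, this step is a Chugaev elimination.

Now the bookkeeping. H2 moves from C2 to S7: the H2-S7 bond forms and H2-C2 breaks. C1-O8 breaks as well. C2-C1 rises to a double bond, O8-C3 rises to a double bond, and C3-S7 drops to a single bond. One fragment keeps C3, S7, O8 and H2, and the other keeps C1, C2 and the isopropoxy group. The reacting atoms H2, S7, C3, O8, C1 and C2 form a ring of six atoms in the transition state. Anyone planning to run this wants to know where the top of the climb lies, how high it is, and how the bonds share the work.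

To read the path, energies are given in electronic energy at B3LYP-D3(BJ)/def2-SVP in the gas phase, unless something else is named, and a barrier is counted from the minimum at the reactant end of the path. Likewise, the charges are IAO charges and the bond orders are of Wiberg's kind, in the IAO basis.

Start with C1-O8, H2-C2 and the distance from H2 to S7. In the calculation, at 23% of the stretch of the path in which the bonds change the electronic energy at B3LYP-D3(BJ)/def2-SVP in the gas phase is 31.6 kcal/mol above the minimum at the reactant end of the path, with H2-S7 at 2.12 Å (bond order 0.08), H2-C2 at 1.11 Å (0.84), C1-O8 at 1.72 Å (0.72). The path runs in one stage. Where does the transition state lie? The transition state comes at 58% of the stretch of the path in which the bonds change. How high is the climb to it? The calculation puts it at a barrier of 41.2 kcal/mol in electronic energy above the minimum at the reactant end of the path at B3LYP-D3(BJ)/def2-SVP in the gas phase. Beside that stands a barrier of 47.4 kcal/mol in electronic energy above the minimum at the reactant end of the path at ωB97M-V/def2-TZVP//B3LYP-D3(BJ)/def2-SVP in the gas phase.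

Look at H2 between C2 and S7, and at C1-O8, at the top of the climb: there at 58% of the stretch of the path in which the bonds change the electronic energy at B3LYP-D3(BJ)/def2-SVP in the gas phase is 41.2 kcal/mol above the minimum at the reactant end of the path, with H2-S7 at 1.87 Å (bond order 0.27), H2-C2 at 1.22 Å (0.61), C1-O8 at 2.02 Å (0.36). The point at 58% of that stretch is not the path's end: its energy stands 42.5 kcal/mol above the minimum at the product end of the path. Over the step, the calculation gives a reaction energy of -1.3 kcal/mol in electronic energy between the minima at the two ends of the path at B3LYP-D3(BJ)/def2-SVP in the gas phase.

Do C1-O8 and H2-C2 change together or one after the other? Along the path H2-C2 lags behind C1-O8. And at the transition state itself, which of C1-O8 and H2-C2 has come further? C1-O8 is further along than H2-C2 at the transition state. How far have the three forming and breaking bonds come at that point? The three forming and breaking bonds have made 42% of their change in bond order at the transition state, on average: by that measure (under 40% early, over 60% late) it is central; where it lies on the way, in per cent of the stretch, is another measure.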